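`O=[c:2]1[o:4][c:9](-c2ncco2)[n:1][s:8]1`

C2 bears the carbonyl oxygen and is bonded to O4 and S8 in the ring. C9 bears the oxazole ring and is bonded to O4 and N1. S8 and N1 are bonded to each other. The central ring of the reactant has five members. Drawn in full, the step is `O=[c:2]1[o:4][c:9](-c2ncco2)[n:1][s:8]1>>O=[C:2]=[O:4].c1coc([C:9]#[N+:1][S-:8])n1`. As drawn, from left to right, this step is a loss of carbon dioxide from a 1,3,4-oxathiazol-2-one to a nitrile sulfide. Two bonds break, C9-O4 and S8-C2. C2-O4 rises to a double bond in the carbon dioxide, and C9-N1 rises to a triple bond. C9, N1 and S8 remain as the chain of the nitrile sulfide `[S-][N+]#Cc1ncco1`.

From the structures alone, the two breaking bonds would be expected to differ. The forecaster reasoned that S8-C2 would be long and weak, and that the carbonyl group at C2 could accept the electron pair. C9-O4 should be short and strong, and conjugation with the oxazole ring should stabilise C9. S8-C2 was therefore expected to stretch first, with C9-O4 lagging. The forecaster reasoned that the first bond would be largely broken at the saddle point, with the second still intact. It concluded that the path would run in two stages through one transition state. With a stable molecule and a delocalized dipole as fragments, the overall energy change should be near neutral, so a central transition state was expected. The forecaster assumed that this ring would open on modest heating, and it inferred its barrier from that.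

Unless something else is named, an energy here is an electronic energy at B3LYP-D3(BJ)/def2-SVP in the gas phase, and a barrier is counted from the minimum at the reactant end of the path. The bond orders are of Wiberg's kind, in the IAO basis. Look at O4 on C9 and S8 on C2: 23% into the stretch of the path in which the bonds change, the electronic energy at B3LYP-D3(BJ)/def2-SVP in the gas phase stands at 23.3 kcal/mol above the minimum at the reactant end of the path; C9-O4 is 1.67 Å long (bond order 0.72), S8-C2 is 2.03 Å long (0.78).

Where on this stretch does the saddle point lie? The transition state lies at 51% of the stretch of the path in which the bonds change. The blind forecast that the transition state would be central does not hold: the two breaking bonds have made 62% of their change in bond order at the transition state, on average: by that measure (under 40% early, over 60% late) it is late; where it lies on the way, in per cent of the stretch, is another measure.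

Do C9-O4 and S8-C2 change together or one after the other? C9-O4 is half changed at 36% of the stretch of the path in which the bonds change, and S8-C2 is half changed at 48% of that stretch. C9-O4 is thus half changed before the saddle point, so the guess that it would still be intact there does not hold. As to the sequence, the blind forecast that S8-C2 would change before C9-O4 along the path has the numbers leaning against it: they put C9-O4 ahead, though not by enough on every measure for a firm call. For the shape of the whole path, the forecast that the path would run in two stages does not hold: along the path the bonds change in one stage.

How high is the climb? It comes out as a barrier in electronic energy above the minimum at the reactant end of the path at ωB97M-V/def2-TZVP//B3LYP-D3(BJ)/def2-SVP in the gas phase that comes to 44.8 kcal/mol. Beside it stands a barrier in electronic energy above the minimum at the reactant end of the path at B3LYP-D3(BJ)/def2-SVP in the gas phase that comes to 36.4 kcal/mol. The blind forecast of 33.0 kcal/mol for the barrier in electronic energy above the minimum at the reactant end of the path at B3LYP-D3(BJ)/def2-SVP in the gas phase lies 3.4 kcal/mol under the calculated value.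

Then C9-O4 and S8-C2 once more: 74% into the stretch of the path in which the bonds change, the electronic energy at B3LYP-D3(BJ)/def2-SVP in the gas phase stands at 30.4 kcal/mol above the minimum at the reactant end of the path; C9-O4 is 2.22 Å long (bond order 0.09), S8-C2 is 2.46 Å long (0.25). At 74% of that stretch the path is not yet at its end: the energy there lies 22.5 kcal/mol above the minimum at the product end of the path. The calculation gives a 7.9 kcal/mol reaction energy in electronic energy between the minima at the two ends of the path at B3LYP-D3(BJ)/def2-SVP in the gas phase. At this level and between these minima, the step is more uphill than the near-neutral change that was forecast. On the same geometries the more reliable ωB97M-V/def2-TZVP gives this step a reaction energy of +18.1 kcal/mol.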